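A: What happens to the atoms in this step, and how far does its barrier depend on the kind of calculation used?

B: Start with the groups that the drawing places on the atoms that react: `C[Si](C)(C)[C:3]1=[CH:1][C:5](=O)[C@@H:9]1C#N>>C[Si](C)(C)/[C:3]([CH:1]=[C:5]=O)=[CH:9]/C#N`. As drawn, from left to right, this step is an electrocyclic ring opening of a cyclobutenone to a vinylketene. The reactant is a ring of four carbon atoms, and going round it you meet C3, C1, C5 and C9. C3 carries the trimethylsilyl group, bonded through its silicon atom, and its ring neighbours are C1 and C9. C1 carries one hydrogen and shares the drawn ring double bond with C3. C5 is the carbonyl carbon: it bears a doubly bonded oxygen and has C1 and C9 as its ring neighbours. C9 carries one hydrogen and the cyano group, and it is drawn as a stereocentre. The cyano group therefore sits on one end of the bond between the carbonyl carbon and C9, while the silyl-bearing C3 is joined to the same C9.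

Now the bonds. C5-C9 breaks, and this opens the ring. C5-C1 rises to a double bond. C3-C9 rises to a double bond. C1-C3 drops to a single bond. The product is an open chain. Its new features are a ketene unit, in which C5 bears the oxygen and a double bond to C1, and a new alkene, in which C9 bears its hydrogen and the cyano group on a double bond to C3. C9 is no longer a stereocentre.

Geometries from B3LYP-D3(BJ)/def2-SVP; on them electronic energies in the gas phase, barriers from the minimum at the reactant end of the path. Between B3LYP-D3(BJ)/def2-SVP and ωB97M-V/def2-TZVP this step's barrier moves by +3.1 kcal/mol: from 23.0 kcal/mol to 26.1 kcal/mol. In its class, 95 steps computed alike, the same change comes to +4.1 kcal/mol in the median and to between +2.9 kcal/mol and +5.1 kcal/mol in eight of ten: this step lies inside that span. For a next step of this class computed alike: add the class's median to the barrier at B3LYP-D3(BJ)/def2-SVP and allow for 1.2 kcal/mol: in eight of ten or more of these steps the sum lay that near the barrier at ωB97M-V/def2-TZVP. For this step the sum is 27.1 kcal/mol and the barrier at ωB97M-V/def2-TZVP 26.1 kcal/mol: 1.0 kcal/mol apart, within the allowance; with nothing added the two barriers lie 3.1 kcal/mol apart; this step is itself among the 95 steps counted.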